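`CC(=O)c1ccc([N:4]2[CH2:8][CH2:7][C:2]2=O)cc1`

How much does the barrier for breaking open this ring depend on whether the group on N4 is 4-acetylphenyl or pentafluorophenyl?

Let us start with the drawings, `CC(=O)c1ccc([N:4]2[CH2:8][CH2:7][C:2]2=O)cc1` and `O=[C:2]1[CH2:7][CH2:8][N:4]1c1c(F)c(F)c(F)c(F)c1F`. Each holds a four-membered ring made of one nitrogen, two methylene carbons and one carbonyl carbon. The aryl group is the one change. It sits directly on N4, a reacting atom that loses its bond to C8. The 4-acetylphenyl member runs as `CC(=O)c1ccc([N:4]2[CH2:8][CH2:7][C:2]2=O)cc1>>CC(=O)c1ccc([N:4]=[C:2]=O)cc1.[CH2:8]=[CH2:7]`. C7-C2 breaks and C8-N4 breaks. C7-C8 rises to a double bond, N4-C2 rises to a double bond, and the ring comes apart into ethylene and an aryl isocyanate.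

Now, what might one predict from these structures alone? The forecaster reasoned that N4 would feed its lone pair toward C2 and carry partial positive charge in the transition state. The forecaster thought the pentafluorophenyl group would withdraw electrons more strongly than the acetyl-bearing ring. That should leave N4 a weaker donor toward C2 and make the new bond harder to build. The forecaster expected the same withdrawal to lift the energy of the reactant and offset some of that penalty. The forecaster concluded that the 4-acetylphenyl member would have the lower barrier and guessed a figure for the gap.

What follows is electronic energy at ωB97M-V/def2-TZVP on geometries from B3LYP-D3(BJ)/def2-SVP in the gas phase wherever nothing else is named, with each barrier counted from the reactant at its lowest located minimum. Concerning the direction, the blind forecast that the 4-acetylphenyl member would have the lower barrier does not hold: the barrier in electronic energy above the reactant at its lowest located minimum at ωB97M-V/def2-TZVP//B3LYP-D3(BJ)/def2-SVP in the gas phase for the 4-acetylphenyl member, 60.8 kcal/mol, is higher than that for the pentafluorophenyl member, 55.6 kcal/mol. The blind forecast of 1.5 kcal/mol for the gap by which the 4-acetylphenyl member would lie below the other, both barriers taken in electronic energy above the reactant at its lowest located minimum at ωB97M-V/def2-TZVP//B3LYP-D3(BJ)/def2-SVP in the gas phase, came out 6.7 kcal/mol too large. Set side by side, the barrier in electronic energy above the reactant at its lowest located minimum at ωB97M-V/def2-TZVP//B3LYP-D3(BJ)/def2-SVP in the gas phase of the pentafluorophenyl member lies 5.2 kcal/mol below that of the 4-acetylphenyl member.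

Next, let us look inside each transition state. Bond orders are Wiberg bond orders in the IAO basis, at B3LYP-D3(BJ)/def2-SVP. The group sits on N4. The bonds to ask about are C8-N4 and then C7-C2. The two members are about the same in the C7-C2 distance, the C8-N4 distance, the share of its change in bond order that C7-C2 has made and the share of its change in bond order that C8-N4 has made, all at the transition state. Within each member, the two bonds can also be set against each other. At the transition state of the 4-acetylphenyl member, C8-N4 is further along than C7-C2, and at the transition state of the pentafluorophenyl member, C7-C2 is less advanced than C8-N4. As for the position along the path, the transition state is late in both members.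

Now consider where the step ends, with ethylene and the isocyanate apart. The reaction energy in electronic energy between the separate, relaxed molecules of the two sides at ωB97M-V/def2-TZVP//B3LYP-D3(BJ)/def2-SVP in the gas phase for the pentafluorophenyl member, 17.7 kcal/mol, is lower than that for the 4-acetylphenyl member, 21.3 kcal/mol. The same pair of barriers can be taken a second way: the barrier in electronic energy above the reactant at its lowest located minimum at B3LYP-D3(BJ)/def2-SVP in the gas phase for the pentafluorophenyl member, 53.7 kcal/mol, is lower than that for the 4-acetylphenyl member, 58.5 kcal/mol.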